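On the board we have two molecules, `Cl[c:9]1o[cH:3][cH:4][cH:7]1` and `C1CC1[CH:5]=[O:2]`. One is a furan ring of five atoms that carries a chlorine next to the ring oxygen; the other is an aldehyde whose carbonyl carbon hangs on a cyclopropyl ring. In the bicyclic product `Cl[C@@:9]12O[C@@H:3]([CH:4]=[CH:7]1)[C@@H:5](C1CC1)[O:2]2` two new bonds are drawn: C3-C5 forms and C9-O2 forms. To fix the names, partner A is `Cl[c:9]1[cH:7][cH:4][cH:3]o1`, which bears C3, C4, C7 and C9, and partner B is `[O:2]=[CH:5]C1CC1`, which bears O2 and C5. In the calculation the reactant end of the path is one complex in which the two partners lie side by side.

The Wiberg bond orders (IAO basis, at B3LYP-D3(BJ)/def2-SVP) of the bonds that change, each at the reactant end of the path, at the transition state and at the product end: C3-C5 0.01, 0.59, 0.94; C9-O2 0.01, 0.35, 0.92; C4-C7 1.25, 1.62, 1.90; C3-C4 1.63, 1.19, 1.00; C7-C9 1.58, 1.21, 0.97; C5-O2 1.89, 1.33, 0.93.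

C3-C5 joins the unsubstituted furan carbon beside the ring oxygen to the carbonyl carbon, and C9-O2 joins the chlorine-bearing carbon to the carbonyl oxygen. For these two, among the bonds that form or break the one furthest along at the transition state is C3-C5, which forms, at 63% of its change in bond order; the one least far along is C9-O2, which forms, at 38%. The furan ring and the carbonyl group both have to change shape on the way, and to reach its shape at the transition state partner A needs 29.3 kcal/mol of electronic energy and partner B 21.4 kcal/mol at B3LYP-D3(BJ)/def2-SVP in the gas phase: the larger part of the distortion is partner A's. Against that cost of bending the furan and the aldehyde, we find an electronic interaction energy of -24.6 kcal/mol between the two distorted partners at the transition state at B3LYP-D3(BJ)/def2-SVP in the gas phase.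

The IAO charges on the labelled atoms, at B3LYP-D3(BJ)/def2-SVP, in e, again at the reactant end of the path, the transition state and the product end: C3 0.00, 0.03, 0.07; C4 -0.19, -0.13, -0.16; C7 -0.22, -0.18, -0.16; C9 0.15, 0.27, 0.38; C5 0.27, 0.14, 0.09; O2 -0.39, -0.49, -0.40.

C5 is the carbonyl carbon, with the cyclopropyl ring on one side and O2 on the other; among the labelled atoms C5 has become more negative by 0.13 e on the way to the transition state, more than any other. C9 is the furan carbon that holds the chlorine and sits next to the ring oxygen; among the labelled atoms C9 has become more positive by 0.12 e on the way to the transition state, more than any other.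

The Wiberg orders of an atom's own changing bonds, summed at the reactant end of the path, then at the transition state, then at the product end: C5 (C3-C5 and C5-O2): 1.90, 1.92, 1.87, with less than 0.10 between the three; C9 (C9-O2 and C7-C9): 1.59, 1.56, 1.89, with a value at the transition state that is neither its lowest nor its highest by as much as 0.10.

For the endo approach of the aldehyde to the furan, through a ring of six reacting atoms, the computed result is a barrier in electronic energy above the separated molecules at ωB97M-V/def2-TZVP//B3LYP-D3(BJ)/def2-SVP in the gas phase that comes to 26.9 kcal/mol.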